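The bonds to be made and broken, by atom label, can be read from the reaction as drawn: `CCCC[c:6]1[n:5][n:4][n:9](C)[n:1]1>>CCCC[C:6]#[N+:1][N-:9]C.[N:5]#[N:4]`. As drawn, from left to right, this step is a loss of dinitrogen from a 2,5-disubstituted tetrazole to a nitrile imine.

Two bonds break: C6-N5 and N9-N4. No bond forms between atoms that were apart in the starting material. Two bonds of the ring stay in place and change their drawn order instead: C6-N1 and N4-N5.

The starting material is a single neutral molecule with a five-membered ring of one carbon and four nitrogens. C6 is the ring carbon, and it carries an unbranched butyl chain. Going round the ring from C6, the sequence is N5, N4, N9 and N1, and N1 closes back onto C6. N9 carries a methyl group. N1, N4 and N5 carry no substituent, and N1 is the ring atom that stands between the two substituted positions. Nothing from outside enters the step, and the butyl chain and the methyl group stay as drawn.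

The two breaking bonds cut the ring in two places. That leaves a two-atom piece, N4 and N5, and a three-atom open chain of C6, N1 and N9. The ring is gone in the products. C6 now bears the butyl chain and a triple bond to N1. N1 bears a formal positive charge, and N9 bears a formal negative charge beside its methyl group. N4 and N5 share a triple bond and depart as free dinitrogen, with no other partner.

Counted from the reactant at its lowest located minimum: electronic energies, gas phase, geometries from B3LYP-D3(BJ)/def2-SVP throughout. From B3LYP-D3(BJ)/def2-SVP to B3LYP-D3(BJ)/def2-TZVP this step's barrier goes from 44.0 kcal/mol to 40.6 kcal/mol: by -3.4 kcal/mol. Among the 125 steps of its class computed alike the median move is -3.5 kcal/mol; between -3.8 kcal/mol and -3.2 kcal/mol lie eight of ten: this step lies inside that span. What to allow for on a next step of this class computed alike: 0.3 kcal/mol around the barrier at B3LYP-D3(BJ)/def2-SVP with the class's median added, as in eight of ten or more of these steps. This step's own sum, 40.5 kcal/mol, misses its barrier at B3LYP-D3(BJ)/def2-TZVP by 0.1 kcal/mol: within the allowance.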